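Question: how high is the barrier for the cleavage of `N[CH:2]1[CH2:9][C:5](=O)[NH:4]1` into `[H]/N=C\N` and `C=C=O`, and how near does an estimate from related reactions come to it?

Two bonds break in this reaction, C2-C9 and N4-C5. Which other reactions change the same bonds? Before that can be taken up, the case itself has to be read off the drawings. The labelled reaction is `N[CH:2]1[NH:4][C:5](=O)[CH2:9]1>>[H]/[N:4]=[CH:2]\N.O=[C:5]=[CH2:9]`. The reactant is a ring of four atoms, C2, N4, C5 and C9. C2 carries an amino group outside the ring, and C5 carries the doubly bonded oxygen. N4 sits between C2 and C5, and the methylene carbon C9 joins C5 and C2 on the other side. The ring is cut at two opposite sides: C2-C9 breaks, and N4-C5 breaks. The two sides that remain stay in the two products. C2-N4 rises to a double bond in `[H]/N=C\N`, and C9-C5 rises to a double bond in `C=C=O`. One molecule becomes two, and the reacting atoms form a ring of four atoms at the saddle point.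

How high is the climb to that saddle point? For what comes next, energies are given in electronic energy at ωB97M-V/def2-TZVP//B3LYP-D3(BJ)/def2-SVP in the gas phase, unless something else is named, and a barrier is counted from the minimum at the reactant end of the path. For this ring opening the calculation finds a barrier of 48.0 kcal/mol in electronic energy above the minimum at the reactant end of the path at ωB97M-V/def2-TZVP//B3LYP-D3(BJ)/def2-SVP in the gas phase. Where do the two fragments end up relative to the ring? The path ends with a reaction energy of 23.1 kcal/mol in electronic energy between the minima at the two ends of the path at ωB97M-V/def2-TZVP//B3LYP-D3(BJ)/def2-SVP in the gas phase.

Now the question from the start returns: what could have been said of this barrier from related reactions alone? The members of the class share this much: C2-C9 and N4-C5 break, and C9-C5 and C2-N4 change their bond order, from one reactant molecule, in the RGD1 data set, computed anew at B3LYP-D3(BJ)/def2-SVP. Nothing else is shared by rule. The numbers of the class are counted over the 40 reactions of this class from the RGD1 data set that we have computed anew, each with a path of our own that joins its two ends. The anchor is a median barrier of the class of 51.0 kcal/mol in electronic energy above the minimum at the reactant end of the path. How widely do the barriers spread around it? At one end stands a 10th-percentile barrier of the class of 37.8 kcal/mol, and at the other a 90th-percentile barrier of the class of 75.7 kcal/mol. The reaction energies of the same set have a median reaction energy of the class of 22.0 kcal/mol in electronic energy. What does the card say for the present ring when this ring is left out of the count? In the comparison, the class card's estimate of 51.8 kcal/mol for the barrier in electronic energy above the minimum at the reactant end of the path at ωB97M-V/def2-TZVP//B3LYP-D3(BJ)/def2-SVP in the gas phase, made without this reaction, came out 3.8 kcal/mol too high. How reliable is such an estimate over the whole set? The same procedure has a mean absolute error of 11.5 kcal/mol for the card's own estimate of the barrier in electronic energy (the median of the other members), each member left out in turn.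

The lengths of the two breaking bonds are left. How far apart are the atoms at the saddle points of the set? For the carbon-carbon bond the set has a median C2-C9 length of 1.87 Å at the transition states of the class and a 90th-percentile C2-C9 length of 2.57 Å. For this reaction, the class card's estimate of 1.85 Å for C2-C9 at the transition state, made without this reaction, came out 0.63 Å too short. For the other breaking bond, the class card's estimate of 2.26 Å for N4-C5 at the transition state, made without this reaction, came out 0.72 Å too long. The optimised saddle point of this reaction has lengths of 2.48 Å for C2-C9 and 1.54 Å for N4-C5 at the transition state. Which of the two bonds has come further there? Here the bond orders are of Wiberg's kind, in the IAO basis, at B3LYP-D3(BJ)/def2-SVP. By that count, C2-C9 is further along than N4-C5 at the transition state, and along the path the transition state is central.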